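`CC(=O)C[N:3]1CCCC1.C#C[CH2:8][Br:5]`

Let us start with what is on the board. The left molecule holds a saturated five-membered ring with one nitrogen in it. That nitrogen, N3, is a tertiary amine nitrogen, and its third substituent is a methylene group leading straight to a ketone. In the other molecule, C8 is a methylene carbon with Br5 on one side and the alkyne on the other. Here is the whole step as drawn: `CC(=O)C[N:3]1CCCC1.C#C[CH2:8][Br:5]>>C#C[CH2:8][N+:3]1(CC(C)=O)CCCC1.[Br-:5]`. We read off that N3-C8 forms and C8-Br5 breaks. On the right, N3 carries a formal positive charge and Br5 stands alone as bromide.

As drawn, from left to right, this step is a Menshutkin reaction (an amine with an alkyl halide).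

What would we look for from the structures alone? The forecaster pictured a backside attack of N3 at C8. It reasoned that a polar medium should stabilise the separating charges. The forecaster expected the alkyne beside C8 to ease the displacement by conjugation, and it expected a barrier below that of a plain primary alkyl bromide. The forecaster argued that the ketone should weaken N3 slightly by inductive pull, so the barrier should sit above the most activated cases. For the overall energy, the forecaster expected a clear downhill step once the ions are solvated. It reasoned that a large cation should be less well solvated than a small ion.

Now we turn to the calculation. Energies are given in electronic energy at ωB97M-V/def2-TZVP//B3LYP-D3(BJ)/ma-def2-SVP (with p functions on hydrogen) in a conductor-like polarizable continuum model of acetonitrile, unless something else is named, and a barrier is counted from the separated molecules; the geometries were optimised in that medium too. For the saddle point of this step, the calculation finds a barrier of 11.8 kcal/mol in electronic energy above the separated molecules at ωB97M-V/def2-TZVP//B3LYP-D3(BJ)/ma-def2-SVP (with p functions on hydrogen) in a conductor-like polarizable continuum model of acetonitrile. The blind forecast of 21.0 kcal/mol for the barrier in electronic energy above the separated molecules at ωB97M-V/def2-TZVP//B3LYP-D3(BJ)/ma-def2-SVP (with p functions on hydrogen) in a conductor-like polarizable continuum model of acetonitrile came out 9.2 kcal/mol too high.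

That is the bare electronic picture, so let us walk along the board, one kind of energy at a time. The first column holds a barrier of 12.6 kcal/mol in electronic energy with zero-point energy above the separated molecules at ωB97M-V/def2-TZVP//B3LYP-D3(BJ)/ma-def2-SVP (with p functions on hydrogen) in a conductor-like polarizable continuum model of acetonitrile.

The enthalpy of activation is the difference in heat content between the saddle point and the starting molecules at constant pressure, with zero-point and thermal energy included. Its column holds a barrier of 12.8 kcal/mol in enthalpy above the separated molecules at ωB97M-V/def2-TZVP//B3LYP-D3(BJ)/ma-def2-SVP (with p functions on hydrogen) in a conductor-like polarizable continuum model of acetonitrile.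

Free energy comes next, and we begin with a barrier of 23.9 kcal/mol in free energy (harmonic, 1 atm) above the separated molecules at ωB97M-V/def2-TZVP//B3LYP-D3(BJ)/ma-def2-SVP (with p functions on hydrogen) in a conductor-like polarizable continuum model of acetonitrile. Seen as a shift, going from electronic energy to free energy (harmonic, 1 atm) at B3LYP-D3(BJ)/ma-def2-SVP (with p functions on hydrogen) in a conductor-like polarizable continuum model of acetonitrile raises the barrier, counted from the separated molecules, by 12.1 kcal/mol. We then treat the low modes after Grimme and write down a barrier of 25.3 kcal/mol in free energy (low modes after Grimme, 1 atm) above the separated molecules at ωB97M-V/def2-TZVP//B3LYP-D3(BJ)/ma-def2-SVP (with p functions on hydrogen) in a conductor-like polarizable continuum model of acetonitrile.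

The standard state is the last thing we change. The harmonic treatment now stands at a barrier of 22.0 kcal/mol in free energy (harmonic, 1 M) above the separated molecules at ωB97M-V/def2-TZVP//B3LYP-D3(BJ)/ma-def2-SVP (with p functions on hydrogen) in a conductor-like polarizable continuum model of acetonitrile. Beside it we write a barrier of 23.4 kcal/mol in free energy (low modes after Grimme, 1 M) above the separated molecules at ωB97M-V/def2-TZVP//B3LYP-D3(BJ)/ma-def2-SVP (with p functions on hydrogen) in a conductor-like polarizable continuum model of acetonitrile.

Where does the step lead? The path ends with a -23.5 kcal/mol reaction energy in electronic energy between the minima at the two ends of the path at ωB97M-V/def2-TZVP//B3LYP-D3(BJ)/ma-def2-SVP (with p functions on hydrogen) in a conductor-like polarizable continuum model of acetonitrile. The same minima show a -23.9 kcal/mol reaction energy in electronic energy between the minima at the two ends of the path at B3LYP-D3(BJ)/ma-def2-SVP (with p functions on hydrogen) in a conductor-like polarizable continuum model of acetonitrile. The separate molecules show a -20.9 kcal/mol reaction energy in electronic energy between the separate, relaxed molecules of the two sides at ωB97M-V/def2-TZVP//B3LYP-D3(BJ)/ma-def2-SVP (with p functions on hydrogen) in a conductor-like polarizable continuum model of acetonitrile. The blind forecast of -8.0 kcal/mol for the reaction energy in electronic energy between the separate, relaxed molecules of the two sides at ωB97M-V/def2-TZVP//B3LYP-D3(BJ)/ma-def2-SVP (with p functions on hydrogen) in a conductor-like polarizable continuum model of acetonitrile came out 12.9 kcal/mol too high.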